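The question is what barrier the step `CC[C:9](=[O:4])[Si:2](C)(C)C>>CC[C:9][O:4][Si:2](C)(C)C` has, and where that barrier stands among the steps of its class.

Start with the groups on the reacting atoms of the reactant, `CC[C:9](=[O:4])[Si:2](C)(C)C`, as drawn. Three groups sit on C9: an ethyl group, joined through its methylene end; O4, joined through a double bond; and a trimethylsilyl group, joined through Si2. O4 has C9 as its one neighbour. Si2 carries three methyl groups and its bond to C9, four bonds to carbon in all. The two sides of the arrow hold the same atoms and show zero formal charge, and the product, `CC[C:9][O:4][Si:2](C)(C)C`, is an isomer of the reactant.

As drawn, from left to right, this step is a 1,2-shift of silicon from carbon to oxygen in an acylsilane.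

One bond forms, one breaks, and one changes its order, and all three lie among the reacting atoms Si2, O4 and C9. Si2-C9 breaks. Si2-O4 forms. C9-O4 drops to a single bond. The ethyl group stays on C9 and the three methyl groups stay on Si2, and the bonds that hold them are drawn alike on both sides of the arrow. What is new in the product is an oxygen that bears two single bonds, to C9 and to Si2; a silicon that bears O4 and its three methyl groups; and a carbene carbon, C9, with two neighbours, O4 and the ethyl group.

The geometries come from B3LYP-D3(BJ)/def2-SVP; the barriers, electronic energies in the gas phase, count from the reactant at its lowest located minimum. The barrier of this step: 36.8 kcal/mol at B3LYP/def2-SVP; 37.8 kcal/mol at B3LYP-D3(BJ)/def2-SVP; the move, +1.0 kcal/mol. Of its class 41 steps are computed alike: for them that move has a median of +1.4 kcal/mol, and eight of ten lie between +0.5 kcal/mol and +2.1 kcal/mol: this step lies inside that span. In eight of ten or more of these steps the class's median, added to the barrier at B3LYP/def2-SVP, gave the barrier at B3LYP-D3(BJ)/def2-SVP to within 0.9 kcal/mol: on a next step of the class computed alike allow for that much. For this step the sum is 38.2 kcal/mol and the barrier at B3LYP-D3(BJ)/def2-SVP 37.8 kcal/mol: 0.4 kcal/mol apart, within the allowance; without the median added the miss is 1.0 kcal/mol; this step is itself among the 41 steps counted.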